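In `C[C:2](=[CH2:8])[C-:3](c1ccccc1Cl)[N+:1](C)=[CH2:4]>>C[C:2]1=[C:3](c2ccccc2Cl)[N:1](C)[CH2:4][CH2:8]1` the bond to be made is C4-C8, and no bond has to be broken outright. The bonds around it shift in the drawing: C2-C8 drops to a single bond, N1-C4 drops to a single bond, and C3-C2 rises to a double bond. The product `CC1=C(c2ccccc2Cl)N(C)CC1` holds a five-membered ring with a nitrogen in it.

Now the one change. The reactant `[CH2:8]=[C:2](C)[C-:3](c1ccccc1Cl)[N+:1](=[CH2:4])C` bears a 2-chlorophenyl group on C3, its partner `[CH2:8]=[C:2](C)[C-:3](CCC)[N+:1](=[CH2:4])C` bears a propyl group there, and in nothing else do the two differ. C3 is neither end of the new bond. It is bonded to C2 and N1, and these two carry C8 and C4, the ends of C4-C8. How high is the barrier with each group? What does the new bond look like at each saddle point, and what sits on its two ends? Where does each step end?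

The barrier comes in here. The level is ωB97M-V/def2-TZVP//B3LYP-D3(BJ)/def2-SVP in the gas phase, the energies are given in electronic energy and a barrier is counted from the reactant at its lowest located minimum, unless something else is named. Across this pair, from the propyl member to the 2-chlorophenyl member the barrier in electronic energy above the reactant at its lowest located minimum at ωB97M-V/def2-TZVP//B3LYP-D3(BJ)/def2-SVP in the gas phase goes up by 1.7 kcal/mol, from 8.2 kcal/mol to 9.9 kcal/mol.

Next comes the transition state of each member, beginning with C4-C8, the bond that the step makes. Charges are IAO charges and bond orders are Wiberg bond orders in the IAO basis, at B3LYP-D3(BJ)/def2-SVP. How far along the path does the saddle point stand? In the calculation, the transition state is early in both members. And the new bond itself, with the charges at its two ends? The two members are about the same in the C4-C8 distance, the charge on C4 and the charge on C8, all at the transition state.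

Each member closes its ring, the propyl member to `CCCC1=C(C)CCN1C`. How do the two ends of the path compare? The reaction energy in electronic energy between the reactant and the product, each at its lowest located minimum at ωB97M-V/def2-TZVP//B3LYP-D3(BJ)/def2-SVP in the gas phase for the 2-chlorophenyl member, -49.1 kcal/mol, is higher than that for the propyl member, -51.8 kcal/mol.

How does the difference in barrier look at the level used for the geometries? The barrier in electronic energy above the reactant at its lowest located minimum at B3LYP-D3(BJ)/def2-SVP in the gas phase for the propyl member, 8.8 kcal/mol, is lower than that for the 2-chlorophenyl member, 10.9 kcal/mol.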